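`O=C1CC[N+:1](=[CH2:3])[N-:4]1.COC[C:5]#[CH:9]>>COC[C:5]1=[CH:9][CH2:3][N:1]2CCC(=O)[N:4]21`

`O=C1CC[N+:1](=[CH2:3])[N-:4]1.OC[C:5]#[CH:9]>>O=C1CC[N:1]2[CH2:3][CH:9]=[C:5](CO)[N:4]12`

Taken from left to right as drawn, each of the two reactions is a 1,3-dipolar cycloaddition of an azomethine imine to an alkyne.

Same in both: the azomethine imine on the left, a five-membered ring of N1, N4, a carbonyl carbon and two methylene carbons. N1 carries the positive charge and a double bond out of the ring to the methylene carbon C3; N4 carries the negative charge and sits next to the carbonyl carbon. Its partner on the left is a terminal alkyne: C9 has the hydrogen, C5 the substituent. On the right stands one neutral bicyclic molecule in each case: a new five-membered ring of N1, C3, C9, C5 and N4 shares both nitrogens with the old ring. New on the right are two bonds, C3-C9 and N4-C5. C3-N1 drops to a single bond, C9-C5 goes from triple to double, and the charges on N1 and N4 are gone. The one changed group sits on C5 on both sides, directly on an atom whose bonds change: the methoxymethyl member has a methoxymethyl group there, the hydroxymethyl member a hydroxymethyl group. The two groups part at the oxygen, one methylene away from C5, which bears a methyl group in the methoxymethyl member and a hydrogen in the hydroxymethyl member.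

The structures of reactants and products were optimised once, at B3LYP-D3(BJ)/def2-SVP, and both levels use them; lower means more negative or less positive, and a lower member is named only where the two differ by more than 1.0 kcal/mol; a reaction energy is, for both members, the difference between the separate, relaxed molecules of the two sides, left-hand side subtracted from right-hand side; only the level changes; the reaction energies stay electronic and in the gas phase.

The methoxymethyl member has a reaction energy of -63.4 kcal/mol at B3LYP-D3(BJ)/def2-SVP, the hydroxymethyl member one of -69.4 kcal/mol: a difference of 6.0 kcal/mol, and the hydroxymethyl member lies lower.

At ωB97M-V/def2-TZVP, -60.5 kcal/mol is computed as the reaction energy of the methoxymethyl member, -65.5 kcal/mol as that of the hydroxymethyl member; the two differ by 5.0 kcal/mol, with the hydroxymethyl member the lower.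

On paper, the hydroxymethyl member's reaction forwards and the methoxymethyl member's backwards add up to an exchange, whose energy is the hydroxymethyl member's reaction energy less the methoxymethyl member's.

Between B3LYP-D3(BJ)/def2-SVP and ωB97M-V/def2-TZVP the shifts in reaction energy are +2.9 kcal/mol for the methoxymethyl member, +3.9 kcal/mol for the hydroxymethyl member: the difference goes from -6.0 kcal/mol to -5.0 kcal/mol, a change of 1.0 kcal/mol.

In this class, where 263 pairs of 257 reactions are counted, 0.5 kcal/mol is the median size of a difference's change, 1.8 kcal/mol that of a reaction energy's shift; in eight pairs out of ten the change is 0.9 kcal/mol or less; for the 197 pairs that can be ranked at B3LYP-D3(BJ)/def2-SVP, the ranking at ωB97M-V/def2-TZVP is the same in 190, reversed in none and too close to call in 7; this pair was itself counted for the class.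

In the case of one more pair from this class, carry the difference at B3LYP-D3(BJ)/def2-SVP over unchanged; eight times out of ten the difference at ωB97M-V/def2-TZVP lies within 0.9 kcal/mol of that; the lower member stays the lower in 190 of 197 pairs that can be ranked; a difference changes by 0.5 kcal/mol in the median, a reaction energy on its own shifts by 1.8 kcal/mol: at least twice as much; whether either level is right in itself, these counts do not say.

Carried over unchanged, this pair's difference would be off by 1.0 kcal/mol, outside the 0.9 kcal/mol allowed; the ranking is the same both times: the hydroxymethyl member lies lower at B3LYP-D3(BJ)/def2-SVP and at ωB97M-V/def2-TZVP.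

How often such an estimate holds was counted on some computed cases of the class; for further cases it may hold less often.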